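Notes to self on the acetyl shift in `C[C:3](=O)[NH:4]/[C:5](O)=[N:1]/N`, going to `[H]/N=C(\O)N(N)C(C)=O`.

On seeing the structures, the forecaster thought of an acetyl group that would walk from one nitrogen to the other across the carbon between them. The forecaster pictured the lone pair on N1 reaching for the carbonyl carbon C3 as N4 lets it go. It reasoned that the double bond of the N4-C5-N1 unit would flip from one side of C5 to the other as the acetyl group changes ends.

What the drawing alone says: C3 is the acetyl carbonyl carbon and sits on N4. N4 is bonded to C5, and C5 carries a hydroxyl group and is doubly bonded to N1. N1 carries an amino group. On going to the product, C3-N1 forms. N4-C3 breaks. N4-C5 rises to a double bond. C5-N1 drops to a single bond. C5 is bonded to both nitrogens, so the reacting atoms C3, N4, C5 and N1 close a ring of four atoms at the transition state.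

On the barrier, the forecaster reasoned that such a small ring should be costly to reach. It thought that the carbonyl carbon would have to be pyramidalized over the two nitrogens, and that the conjugation between the acetyl carbonyl and its nitrogen would be given up along the way. The forecaster judged that the hydroxyl group on C5 and the amino group on N1 could help somewhat, and that the amino group would make N1 a reasonable nucleophile. Even so, a high barrier was expected.

On the look of the saddle point, the forecaster argued that reactant and product should be close in energy, since in its view they differ mainly in which nitrogen carries the acetyl group. The forecaster concluded that the transition state would be central. Both partial bonds at C3 were expected to be stretched to roughly the same length, and the breaking bond was expected to be marginally the shorter of the two.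

Now the calculation, geometry before anything else. The starting point for the breaking bond is N4-C3 measuring 1.39 Å at the reactant end of the path, and the end point for the forming bond is C3-N1 measuring 1.41 Å at the product end of the path. The optimised saddle point has a single imaginary frequency of 362i cm-1, and of the stretching of the two forming and breaking bonds in the imaginary mode, N4-C3 makes up 55%. For the new bond the structure shows C3-N1 measuring 1.85 Å at the transition state. The forecast of 1.95 Å for C3-N1 is 0.10 Å longer than the calculated value and counts as a hit. The old bond comes out as N4-C3 measuring 1.70 Å. On that distance, the forecast of 1.90 Å for N4-C3 is 0.20 Å longer than the calculated value.

Next question: how far along are the two bonds in terms of electrons? A convention to fix here: by bond order is meant the Wiberg bond order in the IAO basis, by charge the IAO charge, at B3LYP-D3(BJ)/def2-SVP. At the saddle point I find a bond order of 0.47 for C3-N1 at the transition state and a bond order of 0.61 for N4-C3. The two bonds inside the N4-C5-N1 unit show a bond order of 1.40 for N4-C5 and a bond order of 1.32 for C5-N1. In terms of progress, C3-N1 has covered 42% of the way to its product bond order, and N4-C3 has covered 45% of the way to its product bond order. Averaged, the two forming and breaking bonds have made 44% of their change in bond order on average. As for where the saddle point lies along the path, the blind forecast that the transition state would be central holds: the saddle point is central.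

Charges, always paired with the reactant value. C3 goes from a charge of 0.44 e on C3 at the reactant end of the path to a charge of 0.45 e on C3 at the transition state. N4 goes from a charge of -0.32 e on N4 at the reactant end of the path to a charge of -0.41 e on N4 at the transition state. N1 goes from a charge of -0.33 e on N1 at the reactant end of the path to a charge of -0.28 e on N1 at the transition state.

Energies come at the end of these notes. Convention for them: the level is ωB97M-V/def2-TZVP//B3LYP-D3(BJ)/def2-SVP in the gas phase and the energies are given in electronic energy, unless something else is named; a barrier is counted from the minimum at the reactant end of the path. Between the two isomers the computed path has a reaction energy in electronic energy between the minima at the two ends of the path at ωB97M-V/def2-TZVP//B3LYP-D3(BJ)/def2-SVP in the gas phase that comes to -4.4 kcal/mol. At this level the step is more downhill than the forecaster's guess of two isomers close in energy suggested. Getting over the four-atom ring costs a barrier of 35.7 kcal/mol in electronic energy above the minimum at the reactant end of the path at ωB97M-V/def2-TZVP//B3LYP-D3(BJ)/def2-SVP in the gas phase. For the height of the climb, the blind forecast of 33.0 kcal/mol for the barrier in electronic energy above the minimum at the reactant end of the path at ωB97M-V/def2-TZVP//B3LYP-D3(BJ)/def2-SVP in the gas phase lies 2.7 kcal/mol under the calculated value.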